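Made and broken in `O=[C:7]1C[CH:4]=[C:9](O)[CH:3]1O>>O=[C:7]1C[CH:4]1/[C:9](O)=[CH:3]/O`: C7-C4 forms, C3-C7 breaks. What is called its class here: steps of two public data sets, computed anew, whose bonds form, break and change in order between the same elements and in the same pattern as this one's.

Now the reactant on its own, `O=[C:7]1C[CH:4]=[C:9](O)[CH:3]1O`: a ring of five atoms, all carbon. Going round it: C7, the ketone carbon; then a methylene carbon; then C4; then C9; then C3, which closes back onto C7. Three oxygens sit on this ring, each on a different carbon: the ketone oxygen on C7, a hydroxyl on C9, a hydroxyl on C3. C9-C4 is the ring's one double bond, and C9 with its hydroxyl is an enol carbon. C4 bears a hydrogen and the methylene carbon. C9 bears no hydrogen. C3 is a saturated carbon with one hydrogen and its hydroxyl, standing between the ketone carbon and the enol carbon. C7 and C4 share the methylene carbon as a neighbour and have no bond between them in the reactant.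

Two further changes belong to this step: C3-C9 rises to a double bond and C9-C4 drops to a single bond. No hydrogen changes its atom, and each hydroxyl stays on its carbon. At the saddle point the reacting atoms C3, C4, C7 and C9 form a ring of four atoms.

What is new in the product, `O=[C:7]1C[CH:4]1/[C:9](O)=[CH:3]/O`, is a ring of three atoms, a cyclopropanone made of C7, C4 and the methylene carbon. C4 now bears an open chain, an enediol: C9 and C3, each with its hydroxyl, joined by the new double bond.

The geometries come from B3LYP-D3(BJ)/def2-SVP; the barriers, electronic energies in the gas phase, count from the minimum at the reactant end of the path. At M06-2X/def2-TZVP this step's barrier is 63.0 kcal/mol, at ωB97M-V/def2-TZVP 65.9 kcal/mol: a move by +2.9 kcal/mol. The 808 steps of its class computed alike show +0.4 kcal/mol in the median for that change, eight of ten between -1.1 kcal/mol and +2.2 kcal/mol: this step lies over the upper end of that span. Between M06-2X/def2-TZVP and ωB97M-V/def2-TZVP the class's median move is small, +0.4 kcal/mol: on a next step of this class computed alike it is the allowance that counts: 1.8 kcal/mol around the barrier at M06-2X/def2-TZVP with the median added, as in eight of ten or more of these steps. For this step the sum did not come within the allowance: 63.4 kcal/mol, 2.5 kcal/mol from its barrier at ωB97M-V/def2-TZVP; without the median added the miss is 2.9 kcal/mol; this step is one of the 808 steps counted.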